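Read from `N#C[C:4]([CH:5]=[CH2:1])=[CH2:2].C/[CH:6]=[CH:8]/C#N>>C[C@H:6]1[CH2:2][C:4](C#N)=[CH:5][CH2:1][C@@H:8]1C#N`, two bonds have to be made, C1-C8 and C2-C6, while three double bonds of the starting molecules give way to single bonds and one new double bond appears. As drawn, from left to right, this step is a Diels-Alder reaction. The diene `N#C[C:4]([CH:5]=[CH2:1])=[CH2:2]` is a chain of four carbons running C1, C5, C4, C2, with the double bonds C1-C5 and C4-C2 joined through the single bond C5-C4. Its two ends, C1 and C2, are methylene ends, each carrying two hydrogens. C5 carries one hydrogen, and C4 carries a cyano group in place of a hydrogen. That group therefore stands on an inner carbon of the diene, directly bonded to the end C2. The alkene `C/[CH:6]=[CH:8]/C#N` has the two carbons C6 and C8, each carrying one hydrogen. C6 also bears a methyl group and C8 a cyano group, and these two groups are trans across the double bond as drawn. The methylene end C1 is joined to C8, the alkene carbon with the cyano group, and C1-C8 forms. The methylene end C2 is joined to C6, the alkene carbon with the methyl group, and C2-C6 forms. C1-C5, C4-C2 and C8-C6 each drop to a single bond, and C5-C4 rises to a double bond. In the transition state the reacting atoms form a ring of six atoms, and its shape is exo. The product `C[C@H:6]1[CH2:2][C:4](C#N)=[CH:5][CH2:1][C@@H:8]1C#N` is new in its carbocycle of six carbons, which holds the double bond C5-C4 with the cyano group on C4. C6 and C8 are now stereocentres, bearing the methyl and the cyano group respectively.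
Electronic energies in the gas phase, barriers from the separated molecules; both levels on geometries from B3LYP-D3(BJ)/def2-SVP. At M06-2X/def2-TZVP this step's barrier is 18.6 kcal/mol, at ωB97M-V/def2-TZVP 19.9 kcal/mol: a move by +1.3 kcal/mol. That move has a median of +0.7 kcal/mol in its class (3,831 steps computed alike) and runs from -0.2 kcal/mol to +1.2 kcal/mol in eight of ten: this step lies over the upper end of that span. What to allow for on a next step of this class computed alike: 0.9 kcal/mol around the barrier at M06-2X/def2-TZVP with the class's median added, as in eight of ten or more of these steps. Tried on this step: 19.3 kcal/mol expected, 19.9 kcal/mol found at ωB97M-V/def2-TZVP: off by 0.6 kcal/mol, inside the allowance.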